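Notes to self on `C=[N:5][NH:2][C:7](=O)[NH:6]C>>C=[N:5][NH:6]C.O=[C:7]=[NH:2]`, read off the drawing before any number. The reactant `C=[N:5][NH:2][C:7](=O)[NH:6]C` is a chain. N5 is the imine nitrogen, double-bonded to a terminal methylene carbon and single-bonded to N2. N2 carries one hydrogen and sits on the carbonyl carbon C7. C7 has its oxygen and, on the other side, N6, which carries a hydrogen and a methyl group. The products are `C=NNC` and `N=C=O`.

What has to change? N6-N5 forms. N6-C7 breaks. N2-N5 breaks. The methylamino nitrogen is bonded to carbon in the reactant and to the imine nitrogen in the product, and the piece made of N2, C7 and the oxygen is the second product. N2-C7, drawn single in the reactant, rises to a double bond in the product. No hydrogen changes its partner. The four reacting atoms N5, N2, C7 and N6 form a four-membered ring at the transition state.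

Now the expectation from the structures alone. The forecaster reasoned that a change squeezed into a four-membered array of nitrogen and carbon atoms would have poor orbital overlap. It reasoned that the conjugation of the reactant would have to be given up as well, so the barrier should be high. On the two breaking bonds, the forecaster judged the nitrogen-nitrogen bond to be intrinsically weak. It thought that the double bond developing between N2 and C7 would assist this cleavage, so N2-N5 should be the more advanced one and strongly stretched. The forecaster argued that N6-C7 is the stronger bond, with the N6 lone pair still partly shared with the carbonyl group. This bond was therefore expected to be stretched too, though to a lesser degree.

What does the geometry look like? The calculation gives N6-N5 at 1.98 Å and N6-C7 at 1.50 Å and N2-N5 at 2.07 Å at the transition state. On the nitrogen-nitrogen bond that breaks: the forecast of 2.05 Å for N2-N5 came out 0.02 Å too short, which counts as a hit. On the carbon-nitrogen bond that breaks: the forecast of 1.85 Å for N6-C7 came out 0.35 Å too long.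

How far has each bond come? A definition is needed for that: by bond order is meant the Wiberg bond order in the IAO basis, by charge the IAO charge, at B3LYP-D3(BJ)/def2-SVP on the data set's geometries. The calculation finds that N2-N5 has made 59% of its change in bond order at the transition state, and that N6-C7 has made 29% of its change in bond order. The bond orders behind these shares: the bond order of N6-C7 at the transition state, 0.83, is larger than that of N2-N5, 0.42. On the two breaking bonds: the blind forecast that N2-N5 would be further along than N6-C7 at the transition state holds: N2-N5 is further along than N6-C7 at the transition state. For the new bond, N6-N5 has made 38% of its change in bond order at the transition state, with an N6-N5 bond order of 0.47. Against that new bond, at the transition state, N2-N5 is further along than N6-N5. For the fourth side of the ring the calculation gives an N2-C7 bond order of 1.41 at the transition state. Where does the charge sit in the ring? The calculation puts -0.50 e on N2 and 0.47 e on C7. Overall, on average the three forming and breaking bonds stand at 42% of their change in bond order, and the saddle point is central.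

How high is it? Conventions for the energies: the level is B3LYP-D3/TZVP in the gas phase and the energies are given in electronic energy, unless something else is named; a barrier is counted from the reactant as the data set optimised it on its own. The RGD1 data set gives the energies, at B3LYP-D3/TZVP; ours, on the set's geometries, are the bond orders and charges, at B3LYP-D3(BJ)/def2-SVP; the set assigned the saddle point to this reaction with a trained classifier, and it reports no path followed from it at a DFT level. The calculation gives a barrier in electronic energy at B3LYP-D3/TZVP in the gas phase (above the reactant as the data set optimised it on its own) that comes to 78.7 kcal/mol. On the height: the blind forecast of 58.0 kcal/mol for the barrier in electronic energy at B3LYP-D3/TZVP in the gas phase (above the reactant as the data set optimised it on its own) came out 20.7 kcal/mol too low. Comparing the two sides, the calculation gives a 13.8 kcal/mol reaction energy in electronic energy at B3LYP-D3/TZVP in the gas phase (between the molecules of the two sides, each as the data set optimised it on its own). For the way back it gives a reverse barrier of 64.9 kcal/mol in electronic energy at B3LYP-D3/TZVP in the gas phase (above the separate products, each as the data set optimised it on its own).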